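`Fc1cccc([C:2]#[N+:5][O-:6])c1.C/[CH:7]=[CH:9]/C=O`

Two new bonds have to be made: C2-C9 forms between the nitrile oxide carbon and the alkene carbon that bears the aldehyde group, and O6-C7 forms between the oxide oxygen and the alkene carbon that bears the methyl group. The partners are `Fc1cccc([C:2]#[N+:5][O-:6])c1`, in which C2, N5 and O6 stand in a row with a formal positive charge on N5 and a formal negative charge on O6, and `C/[CH:7]=[CH:9]/C=O`. In the drawn structures, C2-N5 drops to a double bond and C9-C7 drops to a single bond. The product `C[C@H:7]1[O:6][N:5]=[C:2](c2cccc(F)c2)[C@@H:9]1C=O` holds a ring made of C2, N5, O6, C7 and C9, with the fluorophenyl group on C2. At the saddle point the reacting atoms form a ring of five atoms, and the aldehyde's carbonyl group is s-trans to the reacting C9-C7 double bond.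

How high does this saddle point lie? And is that height one number, or does it depend on the method that evaluates the same geometries? A convention has to be fixed before any energy is quoted: unless something else is named, an energy here is an electronic energy at ωB97M-V/def2-TZVP on geometries from B3LYP-D3(BJ)/def2-SVP in the gas phase, and a barrier is counted from the separated molecules. Under this convention the cycloaddition has a barrier in electronic energy above the separated molecules at ωB97M-V/def2-TZVP//B3LYP-D3(BJ)/def2-SVP in the gas phase that comes to 10.5 kcal/mol.

The geometries can be kept and the energy evaluated by other methods. Set side by side, on the geometries optimised at B3LYP-D3(BJ)/def2-SVP, the saddle point's and those of the minima on both sides, the barrier in electronic energy above the separated molecules in the gas phase comes to 5.6 kcal/mol at B3LYP-D3(BJ)/def2-SVP, 4.1 kcal/mol at B3LYP-D3(BJ)/6-31G(d), 9.0 kcal/mol at PBE0-D3(BJ)/def2-TZVP, 11.4 kcal/mol at ωB97X-D/6-311+G(d,p) and 10.5 kcal/mol at ωB97M-V/def2-TZVP. Each of these values can also be stated as a shift against the method that produced the geometries. With the other small basis, going from B3LYP-D3(BJ)/def2-SVP to B3LYP-D3(BJ)/6-31G(d)//B3LYP-D3(BJ)/def2-SVP, in electronic energy in the gas phase, lowers the barrier, counted from the separated molecules, by 1.5 kcal/mol. For the second functional, going from B3LYP-D3(BJ)/def2-SVP to PBE0-D3(BJ)/def2-TZVP//B3LYP-D3(BJ)/def2-SVP, in electronic energy in the gas phase, raises the barrier, counted from the separated molecules, by 3.3 kcal/mol. For the range-separated functional with diffuse functions, going from B3LYP-D3(BJ)/def2-SVP to ωB97X-D/6-311+G(d,p)//B3LYP-D3(BJ)/def2-SVP, in electronic energy in the gas phase, raises the barrier, counted from the separated molecules, by 5.8 kcal/mol.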